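How high is the barrier of this step, and which of the many numbers do I quote?

Let us read the drawing first: `C/C(C1CCC1)=[C:6]1/[CH2:4][C:1](=O)[O:8]1>>CC(C1CCC1)=[C:6]=[CH2:4].O=[C:1]=[O:8]`. The lactone ring has four members. Within it, C1 carries the carbonyl oxygen and binds both O8 and C4. C4 is a methylene carbon. C6 joins C4 and O8, and it carries an exocyclic double bond to a carbon bearing a methyl group and a cyclobutyl group. Two bonds break, C4-C1 and O8-C6. C4-C6 rises to a double bond, and C1-O8 rises to a double bond in carbon dioxide. The exocyclic double bond stays, so C6 becomes the central carbon of the allene and C4 its methylene end.

As drawn, from left to right, this step is a loss of carbon dioxide from a 4-alkylidene beta-lactone to an allene.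

Before any number, think as a forecaster did. The forecaster reasoned that opening the small ring and forming stable carbon dioxide would bring the barrier down. It thought that C6 would have to pass through a twisted geometry on the way to the allene. The forecaster concluded that the step should release energy on balance. It reasoned that the allene would claim part of that gain.

Now we need a convention. Unless something else is named, an energy here is an electronic energy at ωB97M-V/def2-TZVP on geometries from B3LYP-D3(BJ)/def2-SVP in the gas phase, and a barrier is counted from the reactant at its lowest located minimum. On that footing, the calculation gives a 48.1 kcal/mol barrier in electronic energy above the reactant at its lowest located minimum at ωB97M-V/def2-TZVP//B3LYP-D3(BJ)/def2-SVP in the gas phase. The blind forecast of 32.0 kcal/mol for the barrier in electronic energy above the reactant at its lowest located minimum at ωB97M-V/def2-TZVP//B3LYP-D3(BJ)/def2-SVP in the gas phase was 16.1 kcal/mol too low.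

That is the first number, and your question is really about the ones that stand beside it. Let us climb through the kinds of energy. Zero-point energy comes in next, with a 45.2 kcal/mol barrier in electronic energy with zero-point energy above the reactant at its lowest located minimum at ωB97M-V/def2-TZVP//B3LYP-D3(BJ)/def2-SVP in the gas phase.

The enthalpy of activation is the heat content of the saddle point minus that of the reactant, with the vibrational, rotational and translational terms included. For this quantity we have a 45.8 kcal/mol barrier in enthalpy above the reactant at its lowest located minimum at ωB97M-V/def2-TZVP//B3LYP-D3(BJ)/def2-SVP in the gas phase.

Free energy brings a 44.1 kcal/mol barrier in free energy (harmonic, 1 atm) above the reactant at its lowest located minimum at ωB97M-V/def2-TZVP//B3LYP-D3(BJ)/def2-SVP in the gas phase. The treatment of the low modes gives a 44.6 kcal/mol barrier in free energy (low modes after Grimme, 1 atm) above the reactant at its lowest located minimum at ωB97M-V/def2-TZVP//B3LYP-D3(BJ)/def2-SVP in the gas phase. The standard state comes last, with a 44.1 kcal/mol barrier in free energy (harmonic, 1 M) above the reactant at its lowest located minimum at ωB97M-V/def2-TZVP//B3LYP-D3(BJ)/def2-SVP in the gas phase beside a 44.6 kcal/mol barrier in free energy (low modes after Grimme, 1 M) above the reactant at its lowest located minimum at ωB97M-V/def2-TZVP//B3LYP-D3(BJ)/def2-SVP in the gas phase.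

Then ask from where the count starts. This step has one reactant, and the path begins at a minimum of its own. The climb comes out as a 48.1 kcal/mol barrier in electronic energy above the minimum at the reactant end of the path at ωB97M-V/def2-TZVP//B3LYP-D3(BJ)/def2-SVP in the gas phase.

Finally, where does the step lead?

The path ends with a -1.1 kcal/mol reaction energy in electronic energy between the minima at the two ends of the path at ωB97M-V/def2-TZVP//B3LYP-D3(BJ)/def2-SVP in the gas phase. That path also shows a -3.2 kcal/mol reaction energy in electronic energy between the minima at the two ends of the path at B3LYP-D3(BJ)/def2-SVP in the gas phase. The two sides show a 1.2 kcal/mol reaction energy in electronic energy between the separate, relaxed molecules of the two sides at ωB97M-V/def2-TZVP//B3LYP-D3(BJ)/def2-SVP in the gas phase. The blind forecast of -15.0 kcal/mol for the reaction energy in electronic energy between the separate, relaxed molecules of the two sides at ωB97M-V/def2-TZVP//B3LYP-D3(BJ)/def2-SVP in the gas phase was 16.2 kcal/mol too low.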